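In `Cl[Si:7]Cl.CC(C)[SiH:5](C)C>>CC(C)[Si:5](C)(C)[SiH:7](Cl)Cl`, two bonds have to form, Si7-Si5 and Si7-H5, and one has to break, Si5-H5. As drawn, from left to right, this step is an insertion of a silylene into the Si-H bond of a hydrosilane. Partner A is `Cl[Si:7]Cl`, which bears Si7, and partner B is `CC(C)[SiH:5](C)C`, which bears Si5 and H5. Now look at what sits on the reacting atoms. Si7 carries its two chlorines and nothing else. Si5 carries two methyl groups and an isopropyl group besides H5, and those three groups stay on it through the step. H5 has to travel from Si5 to Si7, and the two silicon atoms end up joined to each other.

That leaves several things open for anyone planning around this step. Do the hydrogen shift and the new silicon-silicon bond come in a single event, or does something sit in between? Where does H5 stand at the top of the climb? Which partner hands over electrons, and which one pays for being bent out of shape? How high is the climb, and where does it finish?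

The calculation follows the path from one end to the other, and along the path the bonds change in one stage. The optimised saddle point has Si7-Si5 at 2.43 Å and Si7-H5 at 1.64 Å and Si5-H5 at 1.83 Å at the transition state. The reactant has an Si5-H5 distance of 1.54 Å at the reactant end of the path. The product has an Si7-Si5 distance of 2.35 Å at the product end of the path and an Si7-H5 distance of 1.49 Å.

How far has each bond got at the saddle point? Charges are IAO charges and bond orders are Wiberg bond orders in the IAO basis, at B3LYP-D3(BJ)/def2-SVP. Si7-Si5 has made 61% of its change in bond order at the transition state, and Si7-H5 has made 63% of its change in bond order. Si5-H5 has made 61% of its change in bond order, and at the transition state, Si7-H5 and Si5-H5 are about equally far along. On average the three forming and breaking bonds stand at 62% of their change in bond order at the transition state, and this is a late transition state.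

Which partner gives up electrons on the way there? Partner B has given up 0.22 e of charge at the transition state, and partner A has taken up 0.22 e of charge at the transition state.

Energies come next. Unless the sentence names something else, read every energy as electronic energy with zero-point energy at ωB97M-V/def2-TZVP on geometries from B3LYP-D3(BJ)/def2-SVP in the gas phase and every barrier as measured from the separated molecules. Bending the partners into their saddle-point shapes has a price, and the question is who pays it. The electronic distortion energy of partner A at B3LYP-D3(BJ)/def2-SVP in the gas phase, 0.8 kcal/mol, is smaller than that of partner B, 30.2 kcal/mol. The 0.8 kcal/mol of electronic energy to distort partner A, the 30.2 kcal/mol of electronic energy to distort partner B and the electronic interaction energy of -21.0 kcal/mol between them add up to the barrier of 10.0 kcal/mol in electronic energy above the separated molecules at B3LYP-D3(BJ)/def2-SVP in the gas phase. For planning purposes, the climb comes out as a barrier that comes to 11.5 kcal/mol above the separated molecules, in electronic energy with zero-point energy at ωB97M-V/def2-TZVP//B3LYP-D3(BJ)/def2-SVP in the gas phase. Where does the step finish? The calculation arrives at a reaction energy that comes to -32.0 kcal/mol between the separate, relaxed molecules of the two sides, in electronic energy with zero-point energy at ωB97M-V/def2-TZVP//B3LYP-D3(BJ)/def2-SVP in the gas phase.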